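What is the barrier of the step drawn below, how do its bonds change, and where on the path does its transition state stand?

The forecaster could see only the structures, the bonds that change, the level and the medium; it could see no number of the calculation. The step as drawn: `C[C:7](C)=[S+:6][O-:1].c1ccc([C:3]#[CH:8])nc1>>C[C:7]1(C)[S:6][O:1][C:3](c2ccccn2)=[CH:8]1`. The step drawn here, read from left to right, is a 1,3-dipolar cycloaddition of a sulfine (a thiocarbonyl oxide) to an alkyne. Partner A is `C[C:7](C)=[S+:6][O-:1]`, which bears O1, S6 and C7, and partner B is `[CH:8]#[C:3]c1ccccn1`, which bears C3 and C8.

On the left, C7 carries two methyl groups and is joined to S6, and S6 is joined to O1. C3 carries the pyridine ring, and C8 carries the hydrogen at the other end of the triple bond. C7-C8 and O1-C3 are the two bonds that form, and they close a five-membered ring of C7, S6, O1, C3 and C8.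

The forecaster reasoned that C7 would be the more nucleophilic end of the sulfine. It reasoned that the two methyl groups would enrich that end further. It expected C8 to be the position most open to attack. The forecaster thought the oxygen would be a poorer nucleophile, and it thought C3 would be shielded by the pyridine ring. It concluded that the carbon-carbon bond should be the leading one, while the oxygen-carbon bond should lag. The forecaster argued that the two methyl groups on C7 would keep the leading bond from getting very short. It then guessed a length for C7-C8 and a length for O1-C3. The forecaster pictured one bond partly formed and the other still long, and it concluded that the transition state would be central.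

For the barrier, the forecaster reasoned that an alkyne would lie further from the bent geometry it must adopt than an alkene. It expected the two methyl groups on the attacking carbon to add to the cost. It also reasoned that bringing two molecules together would put a free energy penalty on top of the electronic barrier. The forecaster then guessed a value for the barrier.

Now the transition state itself. The optimised structure has a single imaginary frequency of 407i cm-1. Of the stretching of the two forming bonds in the imaginary mode, C7-C8 makes up 78%. The geometry has C7-C8 at 2.08 Å at the transition state. The forecast of 2.15 Å for C7-C8 came out 0.07 Å too long, which counts as a hit. The oxygen end has O1-C3 at 2.42 Å. The forecast of 2.45 Å for O1-C3 came out 0.03 Å too long, which counts as a hit. The closed ring has C7-C8 at 1.51 Å at the product end of the path and O1-C3 at 1.36 Å.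

How far have the bonds come? The charges are IAO charges and the bond orders are of Wiberg's kind, in the IAO basis, at B3LYP-D3(BJ)/def2-SVP. The forming bonds carry a C7-C8 bond order of 0.41 at the transition state and an O1-C3 bond order of 0.20. The ring's other three bonds carry a C7-S6 bond order of 1.24, a C8-C3 bond order of 2.43 and an S6-O1 bond order of 1.19. C7-C8 stands at 41% of its change in bond order, and O1-C3 stands at 18% of its change in bond order. On average the two forming bonds stand at 30% of their change in bond order. Along the path the bonds change in one stage. The blind forecast that the transition state would be central does not hold: the transition state is early.

The last question is the height of the barrier. The frontier orbitals of the two partners come in here. The gap from the HOMO of partner A to the LUMO of partner B at B3LYP-D3(BJ)/def2-SVP, 4.9 eV, and the gap from the HOMO of partner B to the LUMO of partner A at B3LYP-D3(BJ)/def2-SVP, 5.1 eV, are about the same. Energies are given in free energy (harmonic, 1 M) at B3LYP-D3(BJ)/def2-TZVP//B3LYP-D3(BJ)/def2-SVP in the gas phase, unless something else is named, and a barrier is counted from the separated molecules. The electronic distortion energy of partner B at B3LYP-D3(BJ)/def2-SVP in the gas phase, 8.8 kcal/mol, is smaller than that of partner A, 16.2 kcal/mol. The 16.2 kcal/mol of electronic energy to distort partner A, the 8.8 kcal/mol of electronic energy to distort partner B and the electronic interaction energy of -12.3 kcal/mol between them add up to the barrier of 12.7 kcal/mol in electronic energy above the separated molecules at B3LYP-D3(BJ)/def2-SVP in the gas phase. For the whole step the calculation gives a reaction energy of -29.1 kcal/mol in free energy (harmonic, 1 M) between the separate, relaxed molecules of the two sides at B3LYP-D3(BJ)/def2-TZVP//B3LYP-D3(BJ)/def2-SVP in the gas phase. The height asked for at the outset is a 30.8 kcal/mol barrier in free energy (harmonic, 1 M) above the separated molecules at B3LYP-D3(BJ)/def2-TZVP//B3LYP-D3(BJ)/def2-SVP in the gas phase. The blind forecast of 30.0 kcal/mol for the barrier in free energy (harmonic, 1 M) above the separated molecules at B3LYP-D3(BJ)/def2-TZVP//B3LYP-D3(BJ)/def2-SVP in the gas phase came out 0.8 kcal/mol too low, which counts as a hit.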